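Picture yourself in the forecaster's seat. What could it see? The reactant `C[C:1](=O)[NH:9][C:7](CO)=[C:4]=N`, the product `[H]/N=[C:4]([C:1](C)=O)\[C:7](CO)=[N:9]\[H]`, and the list of bonds that change. What could it not see? Any number from the calculation.

Read the drawn structures with me. In the reactant the acetyl carbon C1 is bonded to N9, N9 is bonded to C7, and C7 is double-bonded to C4, which carries a further double bond to a terminal nitrogen. C7 also carries the hydroxymethyl group. In the product C1 is bonded to C4. So C4-C1 forms and C1-N9 breaks. C7-N9 rises to a double bond, and C4-C7 drops to a single bond. How many atoms take part? Four: C1, N9, C7 and C4, and they make up a ring at the transition state. The acetyl group changes its place from nitrogen to carbon within one molecule, and the product side is one molecule as well.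

Now the reasoning from the structures alone. The forecaster reasoned that the lone pair on N9 would push electron density toward C4, so that C4 could bond to the acyl carbon. It thought the carbonyl oxygen on C1 would take up negative charge while C1 is bonded to two partners. The forecaster argued that this should bring down the cost of the shift. The forecaster judged the hydroxymethyl group to be a spectator. A ring of four atoms, it reasoned, would always cost energy, and so it expected a barrier that is high and nevertheless reachable. On the geometry, the forecaster pictured the breaking bond as stretched, and it expected the forming bond to be the longer of the two. For the position of the transition state the forecaster guessed central.

Before any number, you need to know where the numbers come from.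

The energies are electronic energies at B3LYP-D3/TZVP in the gas phase, each side as the set optimised it: the energies and the saddle point come from the RGD1 data set, which assigned the saddle point to this reaction with a trained classifier and reports no path followed from it at a DFT level. Ours are the bond orders (Wiberg, IAO basis) and the IAO charges, at B3LYP-D3(BJ)/def2-SVP on the set's geometries.

What does the saddle point look like? The calculation gives 1.94 Å for C4-C1 and 1.58 Å for C1-N9 at the transition state. The bond orders belong beside the lengths: the calculation finds C4-C1 with a bond order of 0.45 and C1-N9 with a bond order of 0.75. The other two ring bonds appear as C7-N9 with a bond order of 1.48 and C4-C7 with a bond order of 1.25. How far has each of the two main bonds come? On the shares: C4-C1 has made 49% of its change in bond order, and C1-N9 has made 34% of its change in bond order. On the two compared: at the transition state, C4-C1 is further along than C1-N9. On their mean: on average the two forming and breaking bonds stand at 41% of their change in bond order at the transition state. The calculation also gives a synchronicity of 0.82 at the transition state.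

How high is the climb? The calculation gives a barrier of 59.3 kcal/mol above the reactant. For the two sides set against each other it gives a reaction energy that comes to 2.6 kcal/mol. For the way back it gives a reverse barrier above the product that comes to 56.7 kcal/mol.

Now the verdicts, item by item. On the forming bond: the blind forecast of 1.98 Å for C4-C1 at the transition state came out 0.04 Å too long, which counts as a hit. On the breaking bond: the forecast of 1.85 Å for C1-N9 came out 0.27 Å too long. On the position of the transition state: the blind forecast that the transition state would be central holds: this is a central transition state. On the barrier: the blind forecast of 36.0 kcal/mol for the barrier came out 23.3 kcal/mol too low.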